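How far does the barrier of this step move between two kinds of calculation, and what do I allow for on a next step of its class?

Let us begin with the groups drawn on and next to the reacting atoms: `O=C(C[S:3][O:9][CH2:7][C:4]#[CH:1])C(F)(F)F>>O=C(C[S@:3]([CH:1]=[C:4]=[CH2:7])=[O:9])C(F)(F)F`. The step drawn here, read from left to right, is a [2,3]-sigmatropic rearrangement of a propargylic sulfenate to an allenyl sulfoxide.

In the reactant, S3 carries two neighbours. One is O9. The other is an unlabelled methylene carbon, joined to a ketone carbonyl carbon that also bears a trifluoromethyl group. This side chain stays intact through the step, and none of its atoms is among the reacting ones. O9 links S3 to C7, a methylene carbon. C7 is joined to C4, and C4 is joined by a triple bond to C1, the alkyne end, which bears one hydrogen. The reacting atoms therefore run as an open chain from S3 through O9, C7 and C4 to C1.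

Now the changes in the bonds. C1-S3 is a new bond, and C7-O9 breaks. O9-S3 rises to a double bond, and C4-C7 rises to a double bond. C1-C4, a triple bond in the reactant, is a double bond in the product. At the saddle point, S3, O9, C7, C4 and C1 form a ring of five atoms.

The product is a sulfoxide in which S3 now bears C1, the doubly bonded O9 and the intact side chain, and it is drawn with one defined configuration at S3. C1, C4 and C7 now make up an allene, with C1 still holding its hydrogen and C7 as the methylene end.

Electronic energies in the gas phase, barriers from the reactant at its lowest located minimum; both levels on geometries from B3LYP-D3(BJ)/def2-SVP. This step's barrier reads 26.1 kcal/mol at M06-2X/def2-TZVP and 24.3 kcal/mol at ωB97M-V/def2-TZVP, a move by -1.8 kcal/mol. In its class, 42 steps computed alike, the same change comes to -1.7 kcal/mol in the median and to between -2.4 kcal/mol and -1.3 kcal/mol in eight of ten: this step lies inside that span. A next step of this class computed alike: its barrier at M06-2X/def2-TZVP plus the class's median, give or take 0.7 kcal/mol, is what to expect at ωB97M-V/def2-TZVP: it held in eight of ten or more of these steps. This step's own sum, 24.4 kcal/mol, misses its barrier at ωB97M-V/def2-TZVP by 0.1 kcal/mol: within the allowance; taken as it is, the barrier at M06-2X/def2-TZVP misses that at ωB97M-V/def2-TZVP by 1.8 kcal/mol; this step is itself among the 42 steps counted.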